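Which bonds have to be made and broken in `Clc1ccc([C:9]2=[CH:4][C@H:10]3[CH:6]=[CH:11][C@@H:7]2[CH2:3][CH2:1]3)cc1>>Clc1ccc(-[c:9]2[cH:4][cH:10][cH:6][cH:11][cH:7]2)cc1.[CH2:3]=[CH2:1]`, and how high is the barrier?

The step drawn here, read from left to right, is a retro-Diels-Alder loss of an alkene from a bicyclooctadiene to an arene.

C10-C1 and C7-C3 are the two bonds that break, and no bond forms between atoms that were unbonded. C3-C1 rises to a double bond. C10-C4, C10-C6, C9-C7 and C7-C11, all drawn as single bonds in the reactant, gain double-bond character. C4-C9 and C11-C6, the two drawn double bonds, become bonds of a benzene ring.

Now let us place these atoms in the reactant. It has a bicyclic skeleton with C10 and C7 as its bridgeheads, each bearing one hydrogen. Three bridges of two carbons each join the bridgeheads: C4 and C9, C6 and C11, and the saturated pair C1 and C3, with C1 bonded to C10 and C3 bonded to C7. The two unsaturated bridges and the bridgeheads make up a six-membered ring. C4, C6 and C11 carry one hydrogen each, and C1 and C3 carry two each. C9 carries no hydrogen. It holds the one substituent, a para-chlorophenyl group, and its link to that group stays a single bond in this step. C9 is bonded directly to the bridgehead C7, while C4 stands between C9 and the bridgehead C10.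

What is new on the product side is a second benzene ring, joined through C9 to the chlorinated one, and a free ethene molecule built from C3 and C1.

Electronic energies in the gas phase, barriers from the reactant at its lowest located minimum; both levels on geometries from B3LYP-D3(BJ)/def2-SVP. At M06-2X/def2-TZVP this step's barrier is 32.7 kcal/mol, at ωB97M-V/def2-TZVP 35.5 kcal/mol: a move by +2.8 kcal/mol. The class's own record, 112 steps computed alike: a median move of +3.2 kcal/mol, eight of ten from +2.9 kcal/mol to +3.5 kcal/mol: this step lies under the lower end of that span. What to allow for on a next step of this class computed alike: 0.3 kcal/mol around the barrier at M06-2X/def2-TZVP with the class's median added, as in eight of ten or more of these steps. This step's own sum, 35.9 kcal/mol, misses its barrier at ωB97M-V/def2-TZVP by 0.4 kcal/mol: more than the allowance; with nothing added the two barriers lie 2.8 kcal/mol apart; this step is one of the 112 steps counted.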